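Let us begin with what the forecaster could see: two structures, the bonds that change, the level and the medium. It could see no number of the calculation, neither an energy nor a distance nor a charge. We put the step on the board as drawn: `C[S@:6]([CH2:7][CH:1]=[CH2:5])=[N:8]S(=O)(=O)c1cccnc1>>C[S:6][N:8](S(=O)(=O)c1cccnc1)[CH2:5][CH:1]=[CH2:7]`

As drawn, from left to right, this step is a [2,3] rearrangement of an allyl sulfilimine to an N-allyl sulfenamide.

Let us read the left side slowly. S6 carries a methyl group, a double bond to N8 and an allyl chain attached through C7. N8 carries a sulfonyl group with a pyridine ring on it. Along the chain, C7 is joined to C1, and C1 is double-bonded to the end carbon C5. Across the arrow, C5-N8 forms and C7-S6 breaks, while C1-C7 rises to a double bond and both C5-C1 and S6-N8 drop to single bonds. S6 keeps its methyl group and stays bonded to N8.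

Now we follow the forecaster's reasoning. The forecaster pictured S6, C7, C1, C5 and N8 in one closed cyclic array with both partial bonds present at once. The forecaster reasoned that the sulfonyl group would weaken the sulfur-nitrogen double bond and, mistakenly, that it would make N8 a ready nucleophile toward C5, when in fact this electron-withdrawing group makes N8 less nucleophilic. It expected a neutral sulfenamide with an ordinary carbon-nitrogen bond to make the step strongly downhill. The forecaster inferred its figure for the barrier from these two points. On the geometry, the forecaster reasoned that the breaking C7-S6 bond would be long and soft and should stretch well beyond its normal length. The forecaster thought that C5-N8 should sit at a shorter distance because it would join lighter atoms and have a shorter final length. The forecaster argued that the downhill character should pull the saddle somewhat toward the reactant but that the cyclic array should demand substantial progress in both bonds. It concluded that the transition state would be central.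

With that on the board, we open the calculation. What follows is enthalpy at B3LYP-D3(BJ)/def2-TZVP on geometries from B3LYP-D3(BJ)/def2-SVP in the gas phase, with each barrier counted from the reactant at its lowest located minimum, wherever nothing else is named.

The first question is the height of the climb. Here we have a barrier of 17.4 kcal/mol at B3LYP-D3(BJ)/def2-TZVP//B3LYP-D3(BJ)/def2-SVP in the gas phase, in enthalpy, above the reactant at its lowest located minimum. The blind forecast of 20.0 kcal/mol for the barrier in enthalpy above the reactant at its lowest located minimum at B3LYP-D3(BJ)/def2-TZVP//B3LYP-D3(BJ)/def2-SVP in the gas phase turned out 2.6 kcal/mol too high. Across the whole step the computed profile carries a reaction energy of -14.5 kcal/mol at B3LYP-D3(BJ)/def2-TZVP//B3LYP-D3(BJ)/def2-SVP in the gas phase, in enthalpy, between the reactant and the product, each at its lowest located minimum.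

Next we draw the geometry. On the breaking bond we begin with a C7-S6 distance of 1.88 Å at the reactant end of the path. Next comes a C7-S6 distance of 2.42 Å at the transition state. The forecast of 2.35 Å for C7-S6 turned out 0.07 Å too short, which counts as a hit.

We go to the other side of the array. The forming bond enters with a C5-N8 distance of 2.40 Å. The forecast of 2.15 Å for C5-N8 turned out 0.25 Å too short. Its end point is a C5-N8 distance of 1.47 Å at the product end of the path.

Distances alone leave us short of a measure of progress, and we need one more convention for that. Bond orders are Wiberg bond orders in the IAO basis and charges are IAO charges, at B3LYP-D3(BJ)/def2-SVP.

We start with the atoms, each at both points of the path. The sulfur carries a charge of 0.87 e on S6 at the reactant end of the path and then a charge of 0.58 e on S6 at the transition state. The nitrogen carries a charge of -0.95 e on N8 at the reactant end of the path and then a charge of -0.84 e on N8 at the transition state. The carbon that receives the nitrogen has a charge of -0.26 e on C5 at the reactant end of the path and then a charge of -0.21 e on C5 at the transition state. The carbon that leaves the sulfur has a charge of -0.36 e on C7 at the reactant end of the path and then a charge of -0.26 e on C7 at the transition state.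

Now the bonds at the top of the climb. For the two that are made and broken we write C5-N8 with a bond order of 0.24 and C7-S6 with a bond order of 0.41. Inside the allyl chain we write C1-C7 with a bond order of 1.41 and C5-C1 with a bond order of 1.57.

How far has each of the first pair come? C5-N8 has covered 25% of the way to its product bond order, and C7-S6 has covered 51% of the way to its product bond order. Along the path C5-N8 lags behind C7-S6. The path runs in one stage.

One question remains on the board, and it concerns where the top of the climb stands. On average the two forming and breaking bonds stand at 38% of their change in bond order at the transition state. The blind forecast that the transition state would be central does not hold: the transition state is early.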